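One bond has to break in `C[C@@H:6]1[C:2](=O)[CH:8]=[C:5]1C(F)(F)F>>C/[CH:6]=[C:5](/C(F)(F)F)[CH:8]=[C:2]=O`, and that bond is C2-C6; between atoms that start out unbonded, nothing has to be made. The reactant on the left holds a four-membered ring. Its ring atoms run C2, C8, C5 and C6 in turn, with C6 joined back to C2. C2 carries the carbonyl oxygen, C5 carries the trifluoromethyl group, and C6 carries a methyl group and one hydrogen. C8 bears one hydrogen and is joined to C5 by the ring's double bond. Cutting C2-C6 leaves an open chain, and the drawing on the right shows how the remaining bonds of the ring are rewritten. The chain runs from the methyl group through C6, C5 and C8 to C2 and its oxygen. C5-C6 rises to a double bond. C2-C8 rises to a double bond, which gives C2 two double bonds, one to C8 and one to its oxygen. C8-C5 drops to a single bond. The carbon-oxygen bond is drawn double on both sides, and the trifluoromethyl group stays on C5 and the methyl group on C6. Each ring atom stands in a bond that changes.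

As drawn, from left to right, this step is an electrocyclic ring opening of a cyclobutenone to a vinylketene.

What the drawing leaves open is the energy of this change and the way the bonds move along the path. Unless something else is named, barriers are counted from the minimum at the reactant end of the path and given in electronic energy, in the gas phase, at B3LYP-D3(BJ)/def2-SVP. Bond orders are Wiberg bond orders in the IAO basis.

Where does the transition state lie? The transition state is reached at 52% of the stretch of the path in which the bonds change. The atoms to watch there are C2 and C6, the two ends of the breaking bond. The point at 52% of the stretch of the path in which the bonds change has an electronic energy at B3LYP-D3(BJ)/def2-SVP in the gas phase of 29.0 kcal/mol above the minimum at the reactant end of the path, with 2.10 Å for C2-C6 (bond order 0.42).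

How high is the barrier? The calculation gives a barrier of 29.0 kcal/mol at B3LYP-D3(BJ)/def2-SVP in the gas phase, in electronic energy, above the minimum at the reactant end of the path. Beside it stands a barrier of 32.0 kcal/mol at ωB97M-V/def2-TZVP//B3LYP-D3(BJ)/def2-SVP in the gas phase, in electronic energy, above the minimum at the reactant end of the path.

How far has the breaking bond come at the transition state? At the transition state the breaking bond stands at 57% of its change in bond order; under 40% counts as early and over 60% as late, so it is central; the per cent of the stretch measures something else, the place on the way. And where along the stretch does C2-C6 pass the middle of its change? C2-C6 reaches half of its change at 47% of the stretch of the path in which the bonds change. The path has a single stage.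

Then C2-C6 is again the bond to look at. The point at 95% of the stretch of the path in which the bonds change has an electronic energy at B3LYP-D3(BJ)/def2-SVP in the gas phase of 15.1 kcal/mol above the minimum at the reactant end of the path, with 2.49 Å for C2-C6 (bond order 0.11). The point at 95% of that stretch is not the path's end: its energy stands 21.8 kcal/mol above the minimum at the product end of the path. The step as a whole has a reaction energy of -6.7 kcal/mol at B3LYP-D3(BJ)/def2-SVP in the gas phase, in electronic energy, between the minima at the two ends of the path.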